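Which bonds have to be made and broken in `COC(=O)Oc1cn[c:3]([N:8]=[N+:2]=[N-:4])[n:5]c1>>COC(=O)Oc1cn[c:3]2[n:8][n:2][n:4][n:5]2c1`?

The step drawn here, read from left to right, is an azide-tetrazole ring closure.

One bond forms, N5-N4, and none breaks. C3-N8, a single bond in the azide as drawn, gains double-bond character in the product.

What is the molecule on the left? It is a pyrimidine, a six-membered aromatic ring with two ring nitrogens, of which N5 is the one that reacts. C3 carries the azide group through N8, with N2 in the middle of that chain and N4 at its free end. The ring carbon opposite C3 carries a methyl carbonate group through an oxygen atom.

What sits at the reacting atoms? N4 is the end of the chain and bears a formal negative charge as drawn, while N2 bears the formal positive charge. N5 is a ring atom with no substituent and no formal charge, and it stands next to C3, the carbon that holds the chain.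

What is the molecule on the right? It is a single bicyclic molecule, an isomer of the one on the left. The new bond closes a five-membered tetrazole ring made of C3, N8, N2, N4 and N5, fused to the six-membered ring through the shared atoms C3 and N5. N5 is now a fusion atom bonded to N4, and the drawing shows no formal charges on this side.

The class is one in which one molecule becomes another; energies, geometries and harmonic frequencies alike come from B3LYP-D3(BJ)/def2-SVP, gas phase; both reaction energies are taken between the reactant and the product, each at its lowest located minimum, the reactant side's energy being taken off the product side's; free energies are for ideal gases at 298.15 K, each species at 1 atm.

For this step the calculation gives a reaction energy of 6.1 kcal/mol in electronic energy and of 8.1 kcal/mol in free energy: its correction is +2.0 kcal/mol.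

The entropy term alone comes to +1.8 kcal/mol: as many molecules leave as entered, and what changes is mostly vibration; beside the entropy term stands +0.2 kcal/mol of zero-point energy and thermal enthalpy.

Whatever the class, over 14,077 computed steps in which one molecule becomes another, the largest with 26 non-hydrogen atoms, the correction has a median of 0.0 kcal/mol, and four in five lie between -1.7 kcal/mol and +2.8 kcal/mol; where no class is known, nothing is added to the electronic reaction energy; keep a margin of 2.8 kcal/mol.

In this class by itself 401 steps are counted: a median correction of +2.2 kcal/mol, with four in five from +1.9 kcal/mol to +2.7 kcal/mol; this step's own correction lies inside that range.

The class's rule gives a further step's reaction energy in free energy as its electronic reaction energy plus 2.2 kcal/mol, give or take 0.5 kcal/mol (how far that range reaches from its median); what the margin covers is the correction's spread, not the error of a reaction energy.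

Here the rule by the count of molecules leaves 6.1 kcal/mol as it stands, and the calculation gives 8.1 kcal/mol: a gap of 2.0 kcal/mol, inside that rule's margin of 2.8 kcal/mol.

By the class's rule the estimate is 6.1 kcal/mol plus 2.2 kcal/mol, or 8.3 kcal/mol: a gap of 0.2 kcal/mol to the computed 8.1 kcal/mol, inside that rule's margin of 0.5 kcal/mol; here the class's rule comes nearer.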